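Start with what stands on the reacting atoms in `CCC/[C:3](C)=[S+:8]/[O-:2].C[C:1]#[C:9]C=O>>CCC[C@@:3]1(C)[S:8][O:2][C:9](C=O)=[C:1]1C`. On the left, C3 carries a propyl group and a methyl group and is double-bonded to S8. S8 bears a formal positive charge, and O2 on it bears a formal negative charge. In the other reactant, C1 carries a methyl group, C9 carries the formyl group, and a triple bond joins the two. What must change? Two bonds form, C3-C1 and O2-C9, while C3-S8 drops to a single bond and C1-C9 drops to a double bond. The product holds a five-membered ring of C3, S8, O2, C9 and C1. As drawn, from left to right, this step is a 1,3-dipolar cycloaddition of a sulfine (a thiocarbonyl oxide) to an alkyne.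

What would you predict from these drawings alone? The forecaster reasoned that the aldehyde group would lower the empty orbital of the alkyne. It argued that this would narrow the gap to the sulfine. Against that, the forecaster expected a cost from the bending of the alkyne. It expected a further cost because C3 would become a quaternary carbon. And the overall energy? The forecaster reasoned that two pi bonds would give way to two sigma bonds, and that the charge separation of the dipole would disappear. It expected an exothermic step, but it thought that the weak sulfur-oxygen bond in the ring would limit the gain.

So how high is the barrier? From here on, energies are given in electronic energy at ωB97M-V/def2-TZVP//B3LYP-D3(BJ)/def2-SVP in the gas phase, unless something else is named, and a barrier is counted from the separated molecules. The calculation gives a barrier in electronic energy above the separated molecules at ωB97M-V/def2-TZVP//B3LYP-D3(BJ)/def2-SVP in the gas phase that comes to 24.0 kcal/mol. On the height of this climb, the blind forecast of 19.0 kcal/mol for the barrier in electronic energy above the separated molecules at ωB97M-V/def2-TZVP//B3LYP-D3(BJ)/def2-SVP in the gas phase came out 5.0 kcal/mol too low.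

Where do you start counting? Move the start and you get a barrier in electronic energy above the complex of the two partners at ωB97M-V/def2-TZVP//B3LYP-D3(BJ)/def2-SVP in the gas phase that comes to 28.6 kcal/mol. Counted from the complex of the two partners the barrier in electronic energy at B3LYP-D3(BJ)/def2-SVP in the gas phase is 7.1 kcal/mol higher than counted from the separated molecules. Keep basis-set superposition in mind: with a double-zeta basis, partners that sit close use each other's basis functions, so the complex and the saddle point both come out a few kcal/mol too low relative to the separated molecules.

What happens if you keep the geometries and change the level? With the saddle point and the minima on both sides kept as optimised at B3LYP-D3(BJ)/def2-SVP, the barrier in electronic energy above the separated molecules in the gas phase comes to 13.7 kcal/mol at B3LYP-D3(BJ)/def2-SVP, 13.1 kcal/mol at B3LYP-D3(BJ)/6-31G(d), 19.0 kcal/mol at M06-2X/6-311+G(d,p) and 24.0 kcal/mol at ωB97M-V/def2-TZVP. Which way does each level move the figure? Set against B3LYP-D3(BJ)/def2-SVP, B3LYP-D3(BJ)/6-31G(d)//B3LYP-D3(BJ)/def2-SVP moves the barrier, counted from the separated molecules, by 0.7 kcal/mol, which counts as about the same, both in electronic energy in the gas phase. Set against B3LYP-D3(BJ)/def2-SVP, M06-2X/6-311+G(d,p)//B3LYP-D3(BJ)/def2-SVP raises the barrier, counted from the separated molecules, by 5.3 kcal/mol, both in electronic energy in the gas phase.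

And where does the step lead? It leads to the closed ring of the product. The step has a reaction energy in electronic energy between the separate, relaxed molecules of the two sides at ωB97M-V/def2-TZVP//B3LYP-D3(BJ)/def2-SVP in the gas phase that comes to -48.5 kcal/mol. The blind forecast of -32.0 kcal/mol for the reaction energy in electronic energy between the separate, relaxed molecules of the two sides at ωB97M-V/def2-TZVP//B3LYP-D3(BJ)/def2-SVP in the gas phase came out 16.5 kcal/mol too high. The path itself has a reaction energy in electronic energy between the minima at the two ends of the path at ωB97M-V/def2-TZVP//B3LYP-D3(BJ)/def2-SVP in the gas phase that comes to -42.2 kcal/mol. The same two minima have a reaction energy in electronic energy between the minima at the two ends of the path at B3LYP-D3(BJ)/def2-SVP in the gas phase that comes to -51.2 kcal/mol.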